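Question: how does the cycloaddition of `C[CH:8]=[N+:1]=[N-:5]` to `[CH2:2]=[C:4](C)C` run along its path, where does its transition state lie, and how high is its barrier?

Two bonds have to be made. C8-C2 forms between the carbon end of the diazo compound and the methylene end of the alkene, and N5-C4 forms between the terminal nitrogen and the alkene carbon that carries two methyl groups. With labels on the reacting atoms the reaction is `C[CH:8]=[N+:1]=[N-:5].C[C:4](C)=[CH2:2]>>C[C@H:8]1[N:1]=[N:5][C:4](C)(C)[CH2:2]1`. No bond of the drawn structures breaks outright. C8-N1 drops to a single bond, and C2-C4 drops to a single bond as well. The product `C[C@@H:8]1[CH2:2][C:4](C)(C)[N:5]=[N:1]1` is a ring of five atoms, in which N1 and N5 stay joined by a double bond, C8 keeps its methyl group and its hydrogen, and C4 keeps its two methyl groups. The five reacting atoms C8, N1, N5, C4 and C2 also make up the ring of the transition state.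

Three things are open. Does the path pass through an intermediate? Where on it does the transition state lie? How high is the climb?

Two conventions come in here, ahead of any number. For energies, barriers are counted from the complex of the two partners; unless something else is named they are given in electronic energy, in the gas phase, at B3LYP-D3(BJ)/def2-SVP. For the bonds, the bond orders are of Wiberg's kind, in the IAO basis.

On the shape of the path, the calculation finds that the path has a single stage. What remains is to walk it from the reactant end and to look at the two contacts between the partners on the way.

The place to look on the climb is the pair of gaps that must close, the one from C8 to C2 and the one from N5 to C4. In the computed path, 25% into the stretch of the path in which the bonds change, the electronic energy at B3LYP-D3(BJ)/def2-SVP in the gas phase stands at 15.5 kcal/mol above the complex of the two partners; C8-C2 is 2.37 Å long (bond order 0.21), N5-C4 is 2.42 Å long (0.16).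

Where is the top? According to the calculation, the transition state lies at 35% of the stretch of the path in which the bonds change. As for its character, judged by how far the bond changes have come, the transition state is early.

How high is the top? The saddle point stands for a barrier of 16.8 kcal/mol in electronic energy above the complex of the two partners at B3LYP-D3(BJ)/def2-SVP in the gas phase. An energy evaluated on the same geometry with the second method yields a barrier of 18.9 kcal/mol in electronic energy above the complex of the two partners at ωB97M-V/def2-TZVP//B3LYP-D3(BJ)/def2-SVP in the gas phase.

Beyond the top the question for each new bond is where it reaches the middle of its change. For the carbon-carbon bond, C8-C2 is half changed at 45% of the stretch of the path in which the bonds change. For the nitrogen-carbon bond, N5-C4 is half changed at 53% of that stretch.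

What is left is the product end, where the ring is closed and the two new bonds can be read as bonds of the ring. There, 100% into the stretch of the path in which the bonds change, the electronic energy at B3LYP-D3(BJ)/def2-SVP in the gas phase stands at 26.0 kcal/mol below the complex of the two partners; C8-C2 is 1.57 Å long (bond order 0.97), N5-C4 is 1.65 Å long (0.87).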